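We have one step on the board today: `Fc1cc(F)cc([C@H:6]([CH:5]=[CH2:7])[O:2][C:1](C(Cl)(Cl)Cl)=[NH:9])c1>>Fc1cc(F)cc(/[CH:6]=[CH:5]\[CH2:7][NH:9][C:1](C(Cl)(Cl)Cl)=[O:2])c1`. The step drawn here, read from left to right, is a [3,3]-sigmatropic rearrangement of an allylic imidate to an amide (the Overman type).

The forecaster thought first of the breaking bond. It reasoned that the benzylic carbon C6 could carry partial positive character as O2-C6 lengthened. The aryl ring should stabilise that character. The two meta fluorines should dull this help without removing it. The forecaster then turned to the trichloromethyl group on C1. That group should make N9 a poorer nucleophile. The forecaster mistakenly credited it with also lowering the energy of the amide strongly (in fact an amide lies well below its imidate with or without that group), and so expected the step to run strongly downhill. The forecaster pictured a somewhat polarised transition state and judged that it should be central. O2-C6 should be only moderately stretched at that point, and N9-C7 should still be long. For the height of the barrier, the forecaster argued that the benzylic aryl group and the electron-poor imidate should bring it somewhat below that of a plain allyl case.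

Let us leave those expectations on one side of the board and read the drawing again, slowly. C6 carries the difluorophenyl ring, O2 and the vinyl carbons C5 and C7. O2 is joined to C1. C1 carries the trichloromethyl group and is joined to N9 by a double bond. Walking from N9 through C1, O2, C6 and C5, we arrive at C7, so N9 and C7 are the two ends of a chain of six atoms. N9-C7 forms and O2-C6 breaks. C1-O2 rises to a double bond, and N9-C1 drops to a single bond. C6-C5 rises to a double bond, and C5-C7 drops to a single bond. The drawing gives us no height and no distance at the saddle point, and for those we go to the calculation.

First we fix what our energies mean: unless something else is named, an energy here is a free energy (low modes after Grimme, 1 M) at ωB97M-V/def2-TZVP on geometries from B3LYP-D3(BJ)/def2-SVP in the gas phase, and a barrier is counted from the minimum at the reactant end of the path. Between the two ends of the path, the calculation gives a reaction energy of -17.7 kcal/mol in free energy (low modes after Grimme, 1 M) between the minima at the two ends of the path at ωB97M-V/def2-TZVP//B3LYP-D3(BJ)/def2-SVP in the gas phase. The climb to the saddle point comes to a barrier of 35.7 kcal/mol in free energy (low modes after Grimme, 1 M) above the minimum at the reactant end of the path at ωB97M-V/def2-TZVP//B3LYP-D3(BJ)/def2-SVP in the gas phase. The blind forecast of 27.0 kcal/mol for the barrier in free energy (low modes after Grimme, 1 M) above the minimum at the reactant end of the path at ωB97M-V/def2-TZVP//B3LYP-D3(BJ)/def2-SVP in the gas phase lies 8.7 kcal/mol under the calculated value.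

Now the geometry. The reacting atoms form a ring of six atoms at the saddle point, and they lie roughly as in the chair form of cyclohexane. Take the breaking bond: we start from an O2-C6 distance of 1.45 Å at the reactant end of the path and reach an O2-C6 distance of 2.00 Å at the transition state. The forecast of 1.95 Å for O2-C6 is 0.05 Å shorter than the calculated value and counts as a hit. The forming bond has an N9-C7 distance of 1.45 Å at the product end of the path as its goal and an N9-C7 distance of 2.31 Å at the transition state on the way there. The forecast of 2.20 Å for N9-C7 is 0.11 Å shorter than the calculated value and counts as a hit.

One more convention goes on the board: bond orders are Wiberg bond orders in the IAO basis and charges are IAO charges, at B3LYP-D3(BJ)/def2-SVP. At the saddle point we read a bond order of 0.23 for N9-C7 at the transition state and a bond order of 0.35 for O2-C6. Around the imidate end of the ring stand a bond order of 1.37 for C1-O2 and a bond order of 1.60 for N9-C1. The carbon chain has a bond order of 1.32 for C6-C5 and a bond order of 1.60 for C5-C7. For the oxygen, we set O2 with a charge of -0.33 e at the reactant end of the path beside O2 with a charge of -0.45 e at the transition state. The carbon that receives the nitrogen offers C7 with a charge of -0.27 e at the reactant end of the path beside C7 with a charge of -0.16 e at the transition state.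

What does the path itself look like? The path runs in one stage. Along the path O2-C6 changes before N9-C7. Measured between the two ends, N9-C7 has made 23% of its change in bond order at the transition state, and O2-C6 has made 60% of its change in bond order. At the transition state, O2-C6 is further along than N9-C7. On average the two forming and breaking bonds stand at 42% of their change in bond order at the transition state. The blind forecast that the transition state would be central holds: the saddle point is central.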